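`C[C:8]1=[CH:9]C[CH:6]=[CH:5]1.O=C[CH:4]=[CH2:2]`

Notes to self. Two bonds have to be made, C9-C4 and C6-C2, and as drawn none is broken outright. The partners are the methyl-bearing five-membered ring diene `C[C:8]1=[CH:9]C[CH:6]=[CH:5]1` and the aldehyde-bearing alkene `O=C[CH:4]=[CH2:2]`. The product is the bicycle `C[C:8]1=[CH:5][C@@H:6]2C[C@H:9]1[C@H:4](C=O)[CH2:2]2`.

Reading the drawn structures: C9-C8 drops to a single bond, C5-C6 drops to a single bond, and C4-C2 drops to a single bond. Between them, C8-C5 rises to a double bond. The methyl group stands on C8, next to C9. The aldehyde group stands on C4. At the saddle point the reacting atoms form a ring of six atoms, and its shape is endo, with the aldehyde carbonyl s-cis to the C4-C2 double bond.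

The saddle point and the minima on both sides were optimised at B3LYP-D3(BJ)/def2-SVP. All other levels here are single points on those geometries. What is open: how high is the barrier at the geometry's own level, and what number does each of the other levels give for the same step?

Convention before any number: energies are given in electronic energy at B3LYP-D3(BJ)/def2-SVP in the gas phase, unless something else is named, and a barrier is counted from the separated molecules. For the step the optimisation level yields a 4.8 kcal/mol barrier in electronic energy above the separated molecules at B3LYP-D3(BJ)/def2-SVP in the gas phase. The product side comes with a reaction energy of -27.6 kcal/mol in electronic energy between the separate, relaxed molecules of the two sides at B3LYP-D3(BJ)/def2-SVP in the gas phase.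

Same name with the dispersion term left off: on those geometries the calculation finds a 14.3 kcal/mol barrier in electronic energy above the separated molecules at B3LYP/def2-SVP//B3LYP-D3(BJ)/def2-SVP in the gas phase. On that term itself, at B3LYP-D3(BJ)/def2-SVP, in electronic energy, the D3(BJ) dispersion term lowers the barrier, counted from the separated molecules, by 9.5 kcal/mol.

Next, the other basis set under the same name, which has a 4.5 kcal/mol barrier in electronic energy above the separated molecules at B3LYP-D3(BJ)/6-31G(d)//B3LYP-D3(BJ)/def2-SVP in the gas phase. As for the shift, set against B3LYP-D3(BJ)/def2-SVP, B3LYP-D3(BJ)/6-31G(d)//B3LYP-D3(BJ)/def2-SVP moves the barrier, counted from the separated molecules, by 0.2 kcal/mol, which counts as about the same, both in electronic energy in the gas phase.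

Now the second family, again in two versions. One version comes with a 7.0 kcal/mol barrier in electronic energy above the separated molecules at M06-2X/6-31G(d)//B3LYP-D3(BJ)/def2-SVP in the gas phase. Here set against B3LYP-D3(BJ)/def2-SVP, M06-2X/6-31G(d)//B3LYP-D3(BJ)/def2-SVP raises the barrier, counted from the separated molecules, by 2.2 kcal/mol, both in electronic energy in the gas phase. For the other version, set against B3LYP-D3(BJ)/def2-SVP, M06-2X/def2-TZVP//B3LYP-D3(BJ)/def2-SVP raises the barrier, counted from the separated molecules, by 5.9 kcal/mol, both in electronic energy in the gas phase.

The remaining level is the third family, where set against B3LYP-D3(BJ)/def2-SVP, PBE0-D3(BJ)/def2-SVP//B3LYP-D3(BJ)/def2-SVP lowers the barrier, counted from the separated molecules, by 2.4 kcal/mol, both in electronic energy in the gas phase.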